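`C[C:9][O:1]C.CC(C)[SiH:2](C)C`

Which bonds have to be made and which broken at C9, Si2 and H2 in `C[C:9][O:1]C.CC(C)[SiH:2](C)C>>CC(C)[Si:2](C)(C)[C@@H:9](C)[O:1]C`?

As drawn, from left to right, this step is an insertion of a singlet carbene into the Si-H bond of a hydrosilane.

Two bonds have to be made, C9-Si2 and C9-H2, and one has to be broken, Si2-H2. On the left stand two molecules. The carbene is methoxy(methyl)carbene: C9 has two neighbours, a methyl carbon and O1, and O1 carries a methyl group of its own. The hydrosilane is isopropyldimethylsilane: Si2 has four neighbours, namely the branching carbon of an isopropyl group, two methyl carbons and H2. Neither molecule bears a formal charge. On the right stands one molecule, a silane in which Si2 again has four neighbours, with C9 in the place of H2, and all four of them are carbons. H2 passes from Si2 to C9. C9 has four neighbours on this side, Si2, the former H2, O1 and the methyl carbon. Those four differ from one another: C9 is a stereocentre, and the drawing gives it one configuration.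

One set of geometries, optimised at B3LYP-D3(BJ)/def2-SVP, serves both levels; a reaction energy is the difference between the separate, relaxed molecules of the two sides; the comparison is of electronic energies in the gas phase.

This step's reaction energy reads -75.5 kcal/mol at B3LYP-D3(BJ)/def2-SVP and -72.6 kcal/mol at ωB97M-V/def2-TZVP: a shift of +2.9 kcal/mol.

Within the class, over 39 counted steps, the shift has a median of +2.9 kcal/mol, eight of ten from +1.6 kcal/mol to +3.8 kcal/mol; this step, one of those counted, lies inside that span.

For a further step of this class, add 2.9 kcal/mol to the value at B3LYP-D3(BJ)/def2-SVP, and the result estimates its reaction energy at ωB97M-V/def2-TZVP, with a margin of 1.3 kcal/mol, as far as that span reaches from the median; such a margin covers the move from one level to the other and says nothing of the error left at the second.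

Worked on this step, -75.5 kcal/mol plus 2.9 kcal/mol makes -72.6 kcal/mol: the value at ωB97M-V/def2-TZVP, to the tenth.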